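`CC(C)(C)[C:1](/[CH:5]=[C:8](/C)[O:7][C:3](C)=O)=[O:9]`

Which bonds have to be made and broken? O9-C3 has to be made and O7-C3 has to be broken, as you can read off the reaction `CC(C)(C)[C:1](/[CH:5]=[C:8](/C)[O:7][C:3](C)=O)=[O:9]>>CC(C)(C)/[C:1](=[CH:5]/[C:8](C)=[O:7])[O:9][C:3](C)=O`.

As drawn, from left to right, this step is a 1,5-shift of an acyl group between the two oxygens of an enol ester of a 1,3-dicarbonyl compound.

Take the reactant, `C[C:3](=O)[O:7]/[C:8](C)=[CH:5]\[C:1](=[O:9])C(C)(C)C`. What does it hold? Its backbone is a chain of three carbons, C1, C5 and C8. C1 is a ketone carbon: it bears a tert-butyl group and has a double bond to O9. C5 carries the one hydrogen of the chain and has a double bond to C8. C8 bears a methyl group and O7, and O7 is joined to C3. C3 is the carbon of the acetyl group: it bears a methyl group and a carbonyl oxygen that has no label.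

Where does the acetyl group stand, then? On O7, at the methyl end of the chain. O9, at the tert-butyl end, has no bond to C3, and the three carbons C1, C5 and C8 lie between the two labelled oxygens.

Now look at C3. It is the one atom that changes its partner: O7-C3 breaks and O9-C3 forms, and its methyl group and carbonyl oxygen stay on it. What happens along the chain? All four bonds from O9 to O7 change. O9-C1 drops to a single bond and C1-C5 rises to a double bond. C5-C8 drops to a single bond and C8-O7 rises to a double bond. The tert-butyl group on C1 and the methyl group on C8 have no bond that changes.

That gives you the product, `C[C:8](=[O:7])/[CH:5]=[C:1](\[O:9][C:3](C)=O)C(C)(C)C`: C1 now bears the acetyl group through O9, and C8 is now the ketone carbon.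

Counted from the reactant at its lowest located minimum; in this class one molecule passes through the saddle point; all at B3LYP-D3(BJ)/def2-SVP, geometries and harmonic frequencies too, as an ideal gas at 298.15 K and 1 atm.

A Gibbs free energy of activation adds to the electronic barrier the changes in zero-point energy, thermal enthalpy and, times minus the temperature, entropy.

This reaction's barrier: 12.1 kcal/mol in electronic energy, 12.9 kcal/mol in free energy; the correction is +0.8 kcal/mol.

The entropy term alone comes to +1.8 kcal/mol: a single molecule keeps its translation and nearly all its rotation on the way to the saddle point.

213 reactions counted for the class: a median correction of +0.7 kcal/mol, four in five between -0.2 kcal/mol and +1.6 kcal/mol; here it lies inside that range.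

What to try on a further reaction of the class: add 0.7 kcal/mol, allow a margin of 0.9 kcal/mol; at least four cases in five stayed inside that.

Here: 12.8 kcal/mol by the sum, 12.9 kcal/mol by the calculation: 0.1 kcal/mol apart, inside the margin.

How often such an estimate holds was counted on some computed cases of the class; for further cases it may hold less often.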